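A: The step as drawn is `CC(C)(C)[C:3]#[N+:5][CH-:2]/[CH:6]=[C:8](/C)[CH3:7]>>CC(C)(C)/[CH:3]=[N:5]/[CH:2]=[CH:6]\[C:8](C)=[CH2:7]`. C3 is the nitrile carbon; it carries a tert-butyl group and is bonded to N5. N5 holds the formal positive charge and is also bonded to C2, the carbon with the formal negative charge. C2 is bonded to C6, and C6 is double-bonded to C8.

B: And the hydrogen that moves?

A: C8 carries two methyl groups. C7 is one of them, and H7 is one of its hydrogens.

B: Which bonds change as drawn?

A: H7-C3 forms and H7-C7 breaks. C7-C8 rises to a double bond, C8-C6 drops to a single bond, C6-C2 rises to a double bond and C3-N5 drops from a triple to a double bond. The tert-butyl group stays on C3, the second methyl group stays on C8, and the product carries no formal charges.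

A: As drawn, from left to right, this step is a [1,6] shift of hydrogen from a methyl group, cis to the dipole on the far carbon of the vinyl group, to the nitrile carbon of a C-vinyl nitrile ylide, giving a 2-azatriene.

B: The chain between C7 and C3 runs through C8, C6, C2 and N5. How high is the saddle point for that move? From which point is the height counted? And how far does the number move with the level, or with a solvent model?

A: For the energies, unless something else is named, an energy here is an electronic energy at ωB97M-V/def2-TZVP on geometries from B3LYP-D3(BJ)/def2-SVP in the gas phase and a barrier is counted from the reactant at its lowest located minimum.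

A: The saddle point carries a 15.3 kcal/mol barrier at ωB97M-V/def2-TZVP//B3LYP-D3(BJ)/def2-SVP in the gas phase, in electronic energy, above the reactant at its lowest located minimum.

B: Is there a second starting point for the count?

A: Yes, the end of the path itself. From there, the same saddle point carries a 13.7 kcal/mol barrier at ωB97M-V/def2-TZVP//B3LYP-D3(BJ)/def2-SVP in the gas phase, in electronic energy, above the minimum at the reactant end of the path.

B: Now keep the structures and change the method. What comes out?

A: One set of structures, the saddle point and the minima on both sides as optimised at B3LYP-D3(BJ)/def2-SVP, gives a barrier in electronic energy above the reactant at its lowest located minimum in the gas phase of 13.0 kcal/mol at B3LYP-D3(BJ)/def2-SVP, 14.6 kcal/mol at B3LYP-D3(BJ)/def2-TZVP, 15.5 kcal/mol at M06-2X/6-311+G(d,p), 14.6 kcal/mol at M06-2X/6-31G(d) and 15.3 kcal/mol at ωB97M-V/def2-TZVP.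

B: And each shift against the level of the geometries?

A: Taking them in turn, in electronic energy in the gas phase, the change from B3LYP-D3(BJ)/def2-SVP to B3LYP-D3(BJ)/def2-TZVP//B3LYP-D3(BJ)/def2-SVP raises the barrier, counted from the reactant at its lowest located minimum, by 1.6 kcal/mol. Next, in electronic energy in the gas phase, the change from B3LYP-D3(BJ)/def2-SVP to M06-2X/6-31G(d)//B3LYP-D3(BJ)/def2-SVP raises the barrier, counted from the reactant at its lowest located minimum, by 1.6 kcal/mol. Then, in electronic energy in the gas phase, the change from B3LYP-D3(BJ)/def2-SVP to M06-2X/6-311+G(d,p)//B3LYP-D3(BJ)/def2-SVP raises the barrier, counted from the reactant at its lowest located minimum, by 2.5 kcal/mol.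

B: What happens with a solvent model around the structures?

A: Going from the gas phase to a conductor-like polarizable continuum model of acetonitrile at B3LYP-D3(BJ)/def2-SVP, in electronic energy, raises the barrier, counted from the reactant at its lowest located minimum, by 1.2 kcal/mol. Under the other model of that solvent, going from the gas phase to the SMD (solvation model based on density) continuum model of acetonitrile at B3LYP-D3(BJ)/def2-SVP, in electronic energy, raises the barrier, counted from the reactant at its lowest located minimum, by 1.9 kcal/mol.

B: And the second solvent?

A: Going from the gas phase to a conductor-like polarizable continuum model of toluene at B3LYP-D3(BJ)/def2-SVP, in electronic energy, moves the barrier, counted from the reactant at its lowest located minimum, by 0.7 kcal/mol: the two values count as about the same. Under its other model, going from the gas phase to the SMD (solvation model based on density) continuum model of toluene at B3LYP-D3(BJ)/def2-SVP, in electronic energy, raises the barrier, counted from the reactant at its lowest located minimum, by 1.3 kcal/mol.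

B: Where does the step lead?

A: It leads to `C=C(C)/C=C\N=C\C(C)(C)C`. The step shows a -17.9 kcal/mol reaction energy at B3LYP-D3(BJ)/def2-SVP in the gas phase, in electronic energy, between the minima at the two ends of the path. The path shows a -23.9 kcal/mol reaction energy at ωB97M-V/def2-TZVP//B3LYP-D3(BJ)/def2-SVP in the gas phase, in electronic energy, between the minima at the two ends of the path.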